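`COC(=O)[C:4](C)=[N+:9]=[N-:6].FC(F)(F)[C:8]#[CH:3]`

Five atoms make up the ring in which the bonds change. Three of them, C4, N9 and N6, come from the diazo compound `COC(=O)[C:4](C)=[N+:9]=[N-:6]`, and the other two, C8 and C3, are the alkyne carbons of `FC(F)(F)[C:8]#[CH:3]`. The whole step as drawn is `COC(=O)[C:4](C)=[N+:9]=[N-:6].FC(F)(F)[C:8]#[CH:3]>>COC(=O)[C@:4]1(C)[N:9]=[N:6][CH:3]=[C:8]1C(F)(F)F`. Two bonds form, C4-C8 and N6-C3, while C4-N9 drops to a single bond and C8-C3 drops from a triple to a double bond. The new ring carries a trifluoromethyl group on C8 and a hydrogen on C3. C4 ends as a ring carbon with a methyl group and one other group on it.

That other group is the one change in this pair. In one member it is the methoxycarbonyl group drawn above. In the other it is a phenyl group, and the diazo compound is `C[C:4](=[N+:9]=[N-:6])c1ccccc1`. The alkyne and the methyl group stay as they are. The swap therefore sits directly on an atom that gains a bond: C4 is one end of C4-C8. N6, the atom that takes up N6-C3, lies two bonds away from C4, with N9 between them.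

What does the swap do to the barrier? At the transition state, what charge sits on C4 with each group, and what charge sits on N6? How far has each new bond come, and where does each step end?

One convention covers the energies from here on: energies are given in electronic energy at ωB97M-V/def2-TZVP//B3LYP-D3(BJ)/def2-SVP in the gas phase and a barrier is counted from the separated molecules, unless something else is named. For the barrier, the calculation finds that from the phenyl member to the methoxycarbonyl member the barrier in electronic energy above the separated molecules at ωB97M-V/def2-TZVP//B3LYP-D3(BJ)/def2-SVP in the gas phase goes up by 3.7 kcal/mol, from 9.8 kcal/mol to 13.5 kcal/mol.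

Now to the transition state of each member, bond by bond. The bond orders are of Wiberg's kind, in the IAO basis and the charges are IAO charges, at B3LYP-D3(BJ)/def2-SVP. Take C4-C8, the bond on the atom that carries the group. At that end of the bond, the charge on C4 at the transition state of the phenyl member, 0.04 e, is more positive than that at the transition state of the methoxycarbonyl member, -0.01 e. Then comes N6, the nitrogen end of N6-C3, where the charge on N6 at the transition state of the methoxycarbonyl member, -0.05 e, is more positive than that at the transition state of the phenyl member, -0.09 e.

How far have the two new bonds come, and what do the alkyne carbons carry? The two members are about the same in the share of its change in bond order that C4-C8 has made, the share of its change in bond order that N6-C3 has made, the charge on C8 and the charge on C3, all at the transition state. Looking inside one member, at the transition state of the phenyl member, C4-C8 and N6-C3 are about equally far along. As for where the saddle point sits on the path, the transition state is early in both members.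

The phenyl member ends in `C[C@@:4]1(c2ccccc2)[N:9]=[N:6][CH:3]=[C:8]1C(F)(F)F`, with the same ring and the phenyl group on C4. At that end of the path, the reaction energy in electronic energy between the separate, relaxed molecules of the two sides at ωB97M-V/def2-TZVP//B3LYP-D3(BJ)/def2-SVP in the gas phase for the methoxycarbonyl member, -54.1 kcal/mol, is higher than that for the phenyl member, -57.8 kcal/mol.

The method that produced the geometries has its own pair of barriers: the barrier in electronic energy above the separated molecules at B3LYP-D3(BJ)/def2-SVP in the gas phase for the phenyl member, 5.8 kcal/mol, is lower than that for the methoxycarbonyl member, 8.8 kcal/mol.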